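What could be known before any calculation? The forecaster had the two drawn structures, `C=[CH:8][C:2]1(C)[N:3]=[C:1]1N(C)C` and `C=CC1(N(C)C)N=C1C`, the list of bonds that change, and the question. It had no geometry, no energy and no bond order of the saddle point.

The drawings themselves say this. The reactant is a three-membered ring of two carbons and one nitrogen. C2 carries a methyl group and the vinyl group, whose inner carbon is C8. C1 carries the dimethylamino group and is drawn with a double bond to N3. In the product the vinyl group stands on C1. C2-C8 breaks and C1-C8 forms. The drawn double bond moves to the other side of N3.

How did the forecaster get from there to its figures? The forecaster pictured a bridged arrangement, with C8 partly bonded to both ring carbons. It reasoned that the vinyl group should migrate with less effort than an alkyl group would, since its pi system could interact with both carbons. The forecaster judged all the same that such a shift should be demanding, given a small ring and no outside driving force. The forecaster thought that the dimethylamino group on C1 would stabilise the reactant through delocalisation toward N3, and that the product would lack this. It reasoned that the product should therefore lie above the reactant, so the transition state should be displaced toward the product side. The forming bond was expected to be fairly short already, while the breaking bond was expected to be stretched further than that. The forecaster argued further that the amino-bearing C1 would accept the migrating group poorly, which should add to the barrier and to the lateness.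

Which of these can be tested, and with what? The geometry comes before anything else, and the starting point has to be fixed. The optimised reactant has C2-C8 measuring 1.48 Å at the reactant end of the path. What is the length of the new contact at the saddle point? There the structure shows C1-C8 measuring 2.29 Å at the transition state. On that distance, the forecast of 1.90 Å for C1-C8 is 0.39 Å shorter than the calculated value. And the bond that is being given up? The same structure has C2-C8 measuring 2.35 Å. The forecast of 2.10 Å for C2-C8 is 0.25 Å shorter than the calculated value.

Lengths alone do not tell how much bonding is left, so a second kind of number is needed, and its definition must be stated: the charges are IAO charges and the bond orders are of Wiberg's kind, in the IAO basis, at B3LYP-D3(BJ)/def2-SVP. By that measure the saddle point carries a bond order of 0.21 for C1-C8 at the transition state and a bond order of 0.19 for C2-C8. How far along is each bond toward its end value? For the breaking bond, C2-C8 has covered 83% of the way to its product bond order. For the forming bond, C1-C8 has covered 20% of the way to its product bond order. What do they come to as a pair? In the computed bond orders, the two forming and breaking bonds have made 52% of their change in bond order on average. Regarding the place of the saddle point along the path, the blind forecast that the transition state would be late does not hold: the transition state is central.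

Where does the electron density of the migrating carbon go meanwhile? The reactant has C8 with a charge of -0.13 e at the reactant end of the path, and the saddle point has C8 with a charge of -0.40 e at the transition state.

The remaining question is one of energy, and it cannot be asked until the convention is settled: what follows is electronic energy at M06-2X/def2-TZVP on geometries from B3LYP-D3(BJ)/def2-SVP in the gas phase wherever nothing else is named, with each barrier counted from the minimum at the reactant end of the path. How do the two ends compare? Between them the calculation finds a 9.1 kcal/mol reaction energy in electronic energy between the minima at the two ends of the path at M06-2X/def2-TZVP//B3LYP-D3(BJ)/def2-SVP in the gas phase. How high is the saddle point, and does the answer depend on the functional? The geometry level itself yields a barrier of 86.3 kcal/mol in electronic energy above the minimum at the reactant end of the path at B3LYP-D3(BJ)/def2-SVP in the gas phase. A second functional returns a barrier of 88.8 kcal/mol in electronic energy above the minimum at the reactant end of the path at ωB97M-V/def2-TZVP//B3LYP-D3(BJ)/def2-SVP in the gas phase. The reference level of this text has a barrier of 88.7 kcal/mol in electronic energy above the minimum at the reactant end of the path at M06-2X/def2-TZVP//B3LYP-D3(BJ)/def2-SVP in the gas phase. Set against that figure, the blind forecast of 40.0 kcal/mol for the barrier in electronic energy above the minimum at the reactant end of the path at M06-2X/def2-TZVP//B3LYP-D3(BJ)/def2-SVP in the gas phase lies 48.7 kcal/mol under the calculated value.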